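Let us start where the forecaster started, with nothing but the two drawings on the board. The forecaster thought at once of an intramolecular cycloaddition. We have one chain, `CC(C)/[CH:8]=[CH:9]/COC/[CH:3]=[CH:4]/[CH:6]=[CH2:2]`, and one bicycle, `CC(C)[C@@H:8]1[CH2:2][CH:6]=[CH:4][C@H:3]2COC[C@H:9]21`. The four carbons C3, C4, C6 and C2 make up the diene end of the chain. C8 and C9 are the isolated alkene, and C8 carries the isopropyl group. Between C3 and C9 runs a link of three atoms: a methylene, the oxygen, a methylene. In the product C2-C8 is a new bond and C3-C9 is a new bond, so a six-membered carbocycle and a five-membered cyclic ether share the edge made by the second of them. The path we follow is the cis one.

Now the reasoning toward numbers. The forecaster reasoned that neither partner bears a group that would polarise the addition, and that the only help should come from the link that ties the two ends into one molecule. It reasoned that the alkyl groups on the alkene and the closing of the small ring in the same stroke should add to the cost, so the barrier was expected in the range of plain thermal cycloadditions of this kind. On the two new bonds, the forecaster argued that the link should keep C3 and C9 near each other, so that this contact would be the shorter one at the saddle point. The forecaster pictured the free end differently: C2 has to reach the carbon with the isopropyl group, and that contact should stay the longer of the two. As to where the saddle point lies, the forecaster assumed a reaction with no pronounced energy change in either direction, and so the transition state should sit midway.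

So we turn to the optimised saddle point and take the free end of the diene to begin with. There we find C2-C8 measuring 2.25 Å at the transition state, against C2-C8 measuring 1.54 Å at the product end of the path. The blind forecast of 2.40 Å for C2-C8 at the transition state was 0.15 Å too long, which counts as a hit. The other contact is the one next to the link. The geometry has C3-C9 measuring 2.27 Å, and the path ends with C3-C9 measuring 1.56 Å at the product end of the path. For this distance, the blind forecast of 2.15 Å for C3-C9 at the transition state was 0.12 Å too short, which counts as a hit. Setting the pair side by side, C2-C8 at the transition state, 2.25 Å, and C3-C9, 2.27 Å, are about the same.

Next we ask what the climb costs. A word on conventions before any energy goes on the board: unless something else is named, an energy here is an electronic energy at ωB97M-V/def2-TZVP on geometries from B3LYP-D3(BJ)/def2-SVP in the gas phase, and a barrier is counted from the minimum at the reactant end of the path. With several functionals on the same geometries, the barrier in electronic energy above the minimum at the reactant end of the path in the gas phase, always with the saddle point and the minima on both sides as optimised at B3LYP-D3(BJ)/def2-SVP, comes to 20.7 kcal/mol at B3LYP-D3(BJ)/def2-SVP, 25.3 kcal/mol at B3LYP/6-31G(d), 24.7 kcal/mol at M06-2X/def2-TZVP, 26.7 kcal/mol at ωB97X-D/def2-TZVP and 25.3 kcal/mol at ωB97M-V/def2-TZVP. On the height of the barrier, then, the blind forecast of 25.0 kcal/mol for the barrier in electronic energy above the minimum at the reactant end of the path at ωB97M-V/def2-TZVP//B3LYP-D3(BJ)/def2-SVP in the gas phase was 0.3 kcal/mol too low, which counts as a hit. At the far side of the saddle point the calculation finds a -39.4 kcal/mol reaction energy in electronic energy between the minima at the two ends of the path at ωB97M-V/def2-TZVP//B3LYP-D3(BJ)/def2-SVP in the gas phase. At this level the reaction runs much further downhill than the forecaster assumed.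

What remains is how far the electrons have moved when the top is reached. We need a yardstick for that: the charges are IAO charges and the bond orders are of Wiberg's kind, in the IAO basis, at B3LYP-D3(BJ)/def2-SVP. By that yardstick C2-C8 has covered 36% of the way to its product bond order at the transition state, and C3-C9 has covered 33% of the way to its product bond order. The partners' own double bonds can be read at the same point, with a bond order of 1.51 for C2-C6, a bond order of 1.49 for C4-C3 and a bond order of 1.50 for C8-C9. The middle bond of the diene shows a bond order of 1.37 for C6-C4. Over the pair of new bonds, on average the two forming bonds stand at 35% of their change in bond order. Regarding the place of the saddle point along the path, the blind forecast that the transition state would be central does not hold: the saddle point is early.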